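Where does the transition state of the reaction `C/[N:9]=[C:2](C)/[CH:5]=[C:1](/Cl)[CH3:6]>>C[NH:9]/[C:2](C)=[CH:5]\[C:1](Cl)=[CH2:6]` lie, how high is the barrier, and how do the two bonds to H6 stand along the path?

At the reactant end of the path stands `C/[N:9]=[C:2](C)/[CH:5]=[C:1](/Cl)[CH3:6]`. N9 carries a methyl group and is double-bonded to C2. C2 carries a second methyl group and a single bond to C5. C5 is double-bonded to C1, and C1 carries the chlorine and the methyl carbon C6. H6 is one of the three hydrogens on C6, and it is the atom that travels. The heavy atoms that take part form a chain: C6, C1, C5, C2, N9. The molecule is neutral, with no formal charges.

The other side of the drawing is `C[NH:9]/[C:2](C)=[CH:5]\[C:1](Cl)=[CH2:6]`. Setting the two structures against each other gives the changes. H6-N9 forms and H6-C6 breaks. C6-C1 rises to a double bond, C5-C2 rises to a double bond, C1-C5 drops to a single bond and C2-N9 drops to a single bond. N9 ends with three single bonds, to its methyl carbon, to C2 and to the former H6. C6 becomes a methylene end on C1, which keeps the chlorine. C2 keeps its methyl group.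

The step drawn here, read from left to right, is a [1,5] sigmatropic shift of hydrogen from a methyl group, cis to the imine carbon and facing the lone pair of nitrogen, to the nitrogen of a 1-azadiene, giving a dienamine.

The drawings fix which bonds change. They give neither an energy nor a position on the path, and those come from the calculation. For all that comes next, unless the sentence names something else, read every energy as electronic energy at B3LYP-D3(BJ)/def2-SVP in the gas phase and every barrier as measured from the minimum at the reactant end of the path. Likewise, the bond orders are of Wiberg's kind, in the IAO basis.

Where does the transition state lie? 41% of the stretch of the path in which the bonds change lies before the transition state. The two forming and breaking bonds have made 51% of their change in bond order at the transition state, on average: by that measure (under 40% early, over 60% late) it is central; where it lies on the way, in per cent of the stretch, is another measure. Look at H6 and its two partners, C6 and N9: the point at 41% of the stretch of the path in which the bonds change has an electronic energy at B3LYP-D3(BJ)/def2-SVP in the gas phase of 22.2 kcal/mol above the minimum at the reactant end of the path, with 1.32 Å for H6-N9 (bond order 0.44), 1.39 Å for H6-C6 (0.44).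

How high is the barrier? The calculation gives a barrier of 22.2 kcal/mol at B3LYP-D3(BJ)/def2-SVP in the gas phase, in electronic energy, above the minimum at the reactant end of the path. Beside it stands a barrier of 26.0 kcal/mol at ωB97M-V/def2-TZVP//B3LYP-D3(BJ)/def2-SVP in the gas phase, in electronic energy, above the minimum at the reactant end of the path. Along the path the bonds change in one stage.

Then H6-N9 and H6-C6 once more: the point at 74% of the stretch of the path in which the bonds change has an electronic energy at B3LYP-D3(BJ)/def2-SVP in the gas phase of 10.8 kcal/mol above the minimum at the reactant end of the path, with 1.03 Å for H6-N9 (bond order 0.79), 1.78 Å for H6-C6 (0.10). The path goes on beyond the point at 74% of that stretch: the energy there is still 9.5 kcal/mol above the minimum at the product end of the path. The step has a 1.3 kcal/mol reaction energy at B3LYP-D3(BJ)/def2-SVP in the gas phase, in electronic energy, between the minima at the two ends of the path.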